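What do the two sides of `CCOC(=O)[c:5]1[n:11][n:8][cH:6][n:1][n:9]1.[CH:3]#[CH:4]>>CCOC(=O)[C@@:5]12[N:11]=[N:8][C@@H:6]([N:1]=[N:9]1)[CH:4]=[CH:3]2` show, bond by bond, at the four reacting carbon atoms? On the left, `CCOC(=O)[c:5]1[n:11][n:8][cH:6][n:1][n:9]1` has an ethyl ester group on C5 and a single hydrogen on C6. These are the only two carbon atoms of its six-membered ring, and the other four ring atoms are nitrogen, standing in two adjacent pairs, N9 with N1 and N11 with N8. The other molecule, `[CH:3]#[CH:4]`, is ethyne: C3 and C4 are joined by a triple bond, and each bears one hydrogen. As drawn, from left to right, this step is a Diels-Alder reaction of an azine with an alkyne.

The right side is one molecule, `CCOC(=O)[C@:5]12[CH:3]=[CH:4][C@H:6]([N:1]=[N:9]1)[N:8]=[N:11]2`, which contains every atom of both molecules on the left. Two bonds form: C5-C3 and C6-C4. No bond breaks as drawn. C3-C4 drops to a double bond. All six bonds of the azine ring are drawn alike on the left. On the right, N9-N1 and N11-N8 rise to double bonds, while C5-N9, C5-N11, N1-C6 and N8-C6 drop to single bonds. The product is bicyclic, with C5 and C6 as its bridgeheads and three two-atom bridges running between them. Each of C5 and C6 has four single bonds on the right, and both are drawn as stereocentres.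

Throughout this class two molecules become one; each reaction energy is the difference between the separate, relaxed molecules of the two sides: what the product side has, less what the reactant side has; energies, geometries and harmonic frequencies alike come from B3LYP-D3(BJ)/def2-SVP, gas phase; ideal gases, 1 atm for each species, 298.15 K: so the free energies are defined; the entropy term is the step's change of entropy times minus the temperature, and entropy that is lost gives that term a plus sign. The electronic reaction energy of this step, -46.5 kcal/mol, becomes -30.4 kcal/mol in free energy: the correction amounts to +16.1 kcal/mol. The entropy term alone comes to +13.9 kcal/mol: the product is one molecule where two moved and turned freely, and that motion is now vibration; zero-point energy and thermal enthalpy account for the other +2.2 kcal/mol of the correction. Over 30,148 computed steps of every class in which two molecules become one (up to 28 non-hydrogen atoms), the median of the corrections is +18.1 kcal/mol and four in five fall between +16.0 kcal/mol and +19.8 kcal/mol; for a similar step of a class not counted here the rule by the count of molecules says: add 18.1 kcal/mol to its electronic reaction energy; margin 2.1 kcal/mol. The margin is too narrow for some kinds of joining, though, whose correction is only about 15 kcal/mol. +17.7 kcal/mol is the median correction of 182 counted steps of this one class; four in five of them lie from +15.7 kcal/mol to +19.3 kcal/mol; this step's own correction lies inside that range. The reaction energy in free energy of a further step of this class is estimated as its electronic reaction energy plus 17.7 kcal/mol, the margin being 2.0 kcal/mol (how far that range reaches from its median: at least four in five of the counted steps stay within that margin); the margins told here describe the correction's spread, not the reaction energy's accuracy. For this step the estimate by the count of molecules is -28.4 kcal/mol, the computed value -30.4 kcal/mol: 2.0 kcal/mol away, inside the count's margin of 2.1 kcal/mol. With the class's median instead, -46.5 kcal/mol plus 17.7 kcal/mol makes -28.8 kcal/mol, 1.6 kcal/mol away from the computed -30.4 kcal/mol, inside the class's margin of 2.0 kcal/mol; on this step the class's rule is the closer of the two.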